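`CC(=O)c1ccc([C-:3]([CH:7]=[CH2:6])[N+:8](C)=[CH2:9])cc1>>CC(=O)c1ccc([C:3]2=[CH:7][CH2:6][CH2:9][N:8]2C)cc1`

`C[Si](C)(C)[C-:3]([CH:7]=[CH2:6])[N+:8](C)=[CH2:9]>>C[Si](C)(C)[C:3]1=[CH:7][CH2:6][CH2:9][N:8]1C`

Each of the two reactions drawn here, read from left to right, is a 1,5-electrocyclisation of a C-vinyl azomethine ylide.

One group differs: C3 carries a 4-acetylphenyl group in the 4-acetylphenyl member and a trimethylsilyl group in the trimethylsilyl member, and every other atom of the two reactants is the same. Each reactant is an open chain of five heavy atoms, running C6, C7, C3, N8, C9, with a methylene carbon at each end. C3 bears the formal negative charge and N8 the formal positive charge. N8 also holds a methyl group. C7-C6 and N8-C9 are drawn double.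

The two members do the same thing with these atoms. C9-C6 forms and joins the two methylene ends. No bond breaks. C7-C6 drops to a single bond, N8-C9 drops to a single bond, and C3-C7 rises to a double bond. Both formal charges are gone from the drawn products.

C3 is no end of the new bond: it lies two bonds from C6 through C7, and two bonds from C9 through N8. In the 4-acetylphenyl member, C3 is bonded to a benzene ring carbon, with the acetyl group para to that carbon. In the trimethylsilyl member, C3 is bonded to silicon, which holds three methyl groups.

Each product is neutral and has a five-membered ring with one nitrogen in it. The ring runs N8, C3, C7, C6, C9, with its double bond between C3 and C7. The changed group stays on C3, and the methyl group stays on N8.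

Electronic energy and the level B3LYP-D3(BJ)/def2-SVP apply to every barrier here; either member's barrier starts from the reactant at its lowest located minimum; the energies in both media rest on the geometries optimised in the gas phase; at 1.0 kcal/mol or less a gap counts as too close to call.

The 4-acetylphenyl member comes to a barrier of 11.2 kcal/mol in the gas phase, the trimethylsilyl member to one of 9.2 kcal/mol; between the two lies a gap of 2.0 kcal/mol, the trimethylsilyl member being the lower.

In a conductor-like polarizable continuum model of toluene the calculation gives 11.3 kcal/mol for the 4-acetylphenyl member and 9.6 kcal/mol for the trimethylsilyl member: the two lie 1.7 kcal/mol apart, and the trimethylsilyl member has the lower barrier.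

Going from the gas phase to the conductor-like model of toluene, the barrier of the 4-acetylphenyl member moves by +0.1 kcal/mol, that of the trimethylsilyl member by +0.4 kcal/mol; the trimethylsilyl member's barrier less the 4-acetylphenyl member's makes a gap of -2.0 kcal/mol before the change and of -1.7 kcal/mol after, a move of 0.3 kcal/mol.

With 123 pairs of 79 reactions of this class counted, barriers move by 0.1 kcal/mol in the median, gaps by 0.1 kcal/mol, each taken without its sign; in eight of ten pairs the gap moves by 0.5 kcal/mol at most; where the gap is called in the gas phase, in 61 pairs, the order holds in the conductor-like model of toluene in 52, turns in none and is too close to call in 9; the count takes in this pair too.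

When a further pair of the class is taken up, the gap in the conductor-like model of toluene is estimated as the gap in the gas phase, plus or minus 0.5 kcal/mol in eight cases of ten; a barrier by itself moves by 0.1 kcal/mol in the median, no further than a gap (0.1 kcal/mol); these numbers leave aside how near the continuum model comes to the truth.

Here the gap moves by 0.3 kcal/mol, which is within the allowance of 0.5 kcal/mol; the order of the two holds, with the trimethylsilyl member the lower in the gas phase as in the conductor-like model of toluene.

How often such an estimate holds was counted on some computed cases of the class; for further cases it may hold less often.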